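The azide `COC(=O)[N:6]=[N+:7]=[N-:5]` carries a methoxycarbonyl group on N6, and N5 stands bare at the other end of the chain N6, N7, N5. The alkyne `CCOC(=O)C[C:9]#[CH:8]` has a hydrogen on C8, while C9 bears a methylene linked to an ethyl ester group.

Drawn as a whole, the step is `COC(=O)[N:6]=[N+:7]=[N-:5].CCOC(=O)C[C:9]#[CH:8]>>CCOC(=O)C[c:9]1[n:5][n:7][n:6](C(=O)OC)[cH:8]1`. N6-C8 forms and N5-C9 forms. The product `CCOC(=O)Cc1cn(C(=O)OC)nn1` holds a five-membered ring with three nitrogens in a row. The step drawn here, read from left to right, is a 1,3-dipolar cycloaddition of an azide to an alkyne.

How high should the barrier be, and how much energy should the step release? The forecaster reasoned from a plain alkyl azide and a plain alkyne. The forecaster reasoned that the methoxycarbonyl group would lower the azide's empty orbitals and make the dipole more electrophilic. It judged the alkyne essentially unactivated. The barrier should therefore sit somewhat under that of the plain pair. The forecaster argued that a weak pi system of the azide and one pi bond of the alkyne would become two new bonds in a ring, so the step should be exothermic. It expected slightly less release than for a simple alkyl azide because the acyl azide would give up delocalisation into its carbonyl.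

What does the calculation say about the climb? The setting, unless another is named: electronic energy, ωB97M-V/def2-TZVP//B3LYP-D3(BJ)/def2-SVP, the gas phase, with a barrier measured from the separated molecules. The calculation gives a 20.2 kcal/mol barrier in electronic energy above the separated molecules at ωB97M-V/def2-TZVP//B3LYP-D3(BJ)/def2-SVP in the gas phase. The blind forecast of 23.0 kcal/mol for the barrier in electronic energy above the separated molecules at ωB97M-V/def2-TZVP//B3LYP-D3(BJ)/def2-SVP in the gas phase proved 2.8 kcal/mol too high.

What becomes of that number when the kind of energy changes? Zero-point energy is the vibrational energy that a molecule keeps even at absolute zero. With that term, the saddle point carries a 21.0 kcal/mol barrier in electronic energy with zero-point energy above the separated molecules at ωB97M-V/def2-TZVP//B3LYP-D3(BJ)/def2-SVP in the gas phase. Enthalpy comes next, as a 20.7 kcal/mol barrier in enthalpy above the separated molecules at ωB97M-V/def2-TZVP//B3LYP-D3(BJ)/def2-SVP in the gas phase. Free energy then appears as a 33.3 kcal/mol barrier in free energy (harmonic, 1 atm) above the separated molecules at ωB97M-V/def2-TZVP//B3LYP-D3(BJ)/def2-SVP in the gas phase. The low modes treated after Grimme bring a 34.6 kcal/mol barrier in free energy (low modes after Grimme, 1 atm) above the separated molecules at ωB97M-V/def2-TZVP//B3LYP-D3(BJ)/def2-SVP in the gas phase. With the standard state changed, the harmonic route has a 31.4 kcal/mol barrier in free energy (harmonic, 1 M) above the separated molecules at ωB97M-V/def2-TZVP//B3LYP-D3(BJ)/def2-SVP in the gas phase. The Grimme route has a 32.7 kcal/mol barrier in free energy (low modes after Grimme, 1 M) above the separated molecules at ωB97M-V/def2-TZVP//B3LYP-D3(BJ)/def2-SVP in the gas phase.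

And if the geometries stay while the method changes? Keeping the structures of the saddle point and of the minima on both sides as B3LYP-D3(BJ)/def2-SVP gave them, the barrier in electronic energy above the separated molecules in the gas phase is 13.1 kcal/mol at B3LYP-D3(BJ)/def2-SVP, 20.3 kcal/mol at M06-2X/6-311+G(d,p), 13.5 kcal/mol at PBE0-D3(BJ)/def2-SVP, 17.1 kcal/mol at PBE0-D3(BJ)/def2-TZVP and 20.2 kcal/mol at ωB97M-V/def2-TZVP. Three comparisons set these methods beside the one that made the geometries. Going from B3LYP-D3(BJ)/def2-SVP to PBE0-D3(BJ)/def2-SVP//B3LYP-D3(BJ)/def2-SVP, in electronic energy in the gas phase, moves the barrier, counted from the separated molecules, by 0.4 kcal/mol: the two values count as about the same. Then, going from B3LYP-D3(BJ)/def2-SVP to PBE0-D3(BJ)/def2-TZVP//B3LYP-D3(BJ)/def2-SVP, in electronic energy in the gas phase, raises the barrier, counted from the separated molecules, by 4.0 kcal/mol. Finally, going from B3LYP-D3(BJ)/def2-SVP to M06-2X/6-311+G(d,p)//B3LYP-D3(BJ)/def2-SVP, in electronic energy in the gas phase, raises the barrier, counted from the separated molecules, by 7.2 kcal/mol.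

Where does the step lead? The step has a reaction energy of -58.7 kcal/mol in electronic energy between the minima at the two ends of the path at B3LYP-D3(BJ)/def2-SVP in the gas phase. It also has a reaction energy of -60.8 kcal/mol in electronic energy between the minima at the two ends of the path at ωB97M-V/def2-TZVP//B3LYP-D3(BJ)/def2-SVP in the gas phase. The two sides have a reaction energy of -69.8 kcal/mol in electronic energy between the separate, relaxed molecules of the two sides at ωB97M-V/def2-TZVP//B3LYP-D3(BJ)/def2-SVP in the gas phase. The blind forecast of -60.0 kcal/mol for the reaction energy in electronic energy between the separate, relaxed molecules of the two sides at ωB97M-V/def2-TZVP//B3LYP-D3(BJ)/def2-SVP in the gas phase proved 9.8 kcal/mol too high.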